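`[CH3:7][OH:8].FC[CH:3]=[O:1]>>[CH2:7]=[O:8].FC[CH2:3][OH:1]`

`[CH3:7][OH:8].COc1ccccc1C[CH:3]=[O:1]>>[CH2:7]=[O:8].COc1ccccc1C[CH2:3][OH:1]`

The pair shown is made of two reactions of a single class: from left to right as drawn, an uncatalysed transfer of two hydrogens from an alcohol to a carbonyl group each time.

Same in both members: the alcohol `[CH3:7][OH:8]` stands on the left-hand side, with C7, O8, H7 and H8 as its named atoms, and `[CH2:7]=[O:8]`, holding C7 and O8, stands on the right-hand side. The second molecule on each side carries the difference. In the fluoro member the aldehyde `FC[CH:3]=[O:1]` on the left-hand side faces the alcohol `FC[CH2:3][OH:1]` on the right-hand side; in the 2-methoxyphenyl member the aldehyde `COc1ccccc1C[CH:3]=[O:1]` faces the alcohol `COc1ccccc1C[CH2:3][OH:1]`. The right-hand side has two bonds that the left-hand side lacks: H7-C3 and H8-O1. Gone from the left-hand side are H7-C7 and O8-H8. C7-O8 rises to a double bond, and C3-O1 drops to a single bond. The one changed group is the substituent on the methylene carbon bonded to C3: a fluorine atom in the fluoro member, a 2-methoxyphenyl ring in the 2-methoxyphenyl member. In each member its attaching atom lies two bonds from C3 and three from O1, on the left-hand side and on the right-hand side alike. The molecule holding C7 and O8 carries no such group.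

Lower means more negative or less positive, and a lower member is named only where the two differ by more than 1.0 kcal/mol; either member's reaction energy is a difference between the separate, relaxed molecules of the two sides: right-hand side less left-hand side; only the kind of energy changes; level and medium stay B3LYP-D3(BJ)/def2-SVP and the gas phase; neither kind of energy has structures of its own: structures and harmonic frequencies are those of B3LYP-D3(BJ)/def2-SVP; the zero-point-corrected energy of a molecule is its electronic energy together with what its harmonic vibrations hold at absolute zero. In electronic energy the fluoro member shows a reaction energy of 0.1 kcal/mol, the 2-methoxyphenyl member one of 3.4 kcal/mol; the difference comes to 3.3 kcal/mol, and the lower value belongs to the fluoro member. The fluoro member's reaction energy in the zero-point-corrected energy amounts to 0.5 kcal/mol, the 2-methoxyphenyl member's to 3.5 kcal/mol; the fluoro member's reaction energy is the lower of the two, by 3.0 kcal/mol. Subtracting the fluoro member's reaction energy from the 2-methoxyphenyl member's gives the energy of a formal exchange: the 2-methoxyphenyl member's reaction forwards, the fluoro member's backwards. The shifts from electronic energy to the zero-point-corrected energy are +0.4 kcal/mol (the fluoro member) and +0.1 kcal/mol (the 2-methoxyphenyl member); with its sign, the difference is +3.3 kcal/mol before and +3.0 kcal/mol after the change, 0.3 kcal/mol apart. For 242 pairs from 215 reactions of the class, the median sizes are 0.3 kcal/mol for the shift of a reaction energy and 0.2 kcal/mol for the change of a difference; in eight pairs out of ten the change stays at 0.4 kcal/mol or less; ranking is possible in electronic energy for 153 pairs: in the zero-point-corrected energy the ranking comes out the same in 145, opposite in none, too close to call in 8; that count includes this pair. If the pair is a new one of this class, estimate the difference in the zero-point-corrected energy by the one in electronic energy; eight times out of ten the two lie within 0.4 kcal/mol; the ranking is kept in 145 of 153 ranked pairs; one reaction energy alone shifts by 0.3 kcal/mol in the median, more than the 0.2 kcal/mol of a difference but short of double; the 0.4 kcal/mol reflects how the differences scatter, not how accurate the harmonic treatment is. Carried over unchanged, this pair's difference would be off by 0.3 kcal/mol, within the 0.4 kcal/mol allowed; and the fluoro member keeps the lower reaction energy from electronic energy to the zero-point-corrected energy.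

How often such an estimate holds was counted on some computed cases of the class; for further cases it may hold less often.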